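When `c1ccc([C:1]#[N+:5][CH2-:9])cc1` meets `O=C1OC[CH:4]=[CH:8]1`, which end of the three-atom chain bonds to which alkene carbon of the ring?

Start with the drawings. The chain runs C1, N5, C9. C1 carries the phenyl ring and is triple-bonded to N5, N5 has a formal plus charge, and C9 is a methylene end with a formal minus charge. The other molecule is a five-membered ring with the ester group built into it. Its alkene carbons are C8, bonded to the carbonyl carbon, and C4, bonded to the ring's methylene carbon, the one on the ring oxygen. The two ends of the chain differ and the two alkene carbons differ, so there are two ways to pair them.

Path 1 is `c1ccc([C:1]#[N+:5][CH2-:9])cc1.O=C1OC[CH:4]=[CH:8]1>>O=C1OC[C@H:4]2[CH2:9][N:5]=[C:1](c3ccccc3)[C@@H:8]12`. Here C1-C8 forms and C9-C4 forms. In words, the phenyl-bearing carbon bonds to the alkene carbon beside the carbonyl, and the methylene end bonds to the other alkene carbon. Path 2 is `c1ccc([C:1]#[N+:5][CH2-:9])cc1.O=C1OC[CH:4]=[CH:8]1>>O=C1OC[C@@H:4]2[C:1](c3ccccc3)=[N:5][CH2:9][C@H:8]12`. The pairing is crossed here: C1-C4 forms and C9-C8 forms. On path 1, C8-C4 drops to a single bond, and on path 2, C4-C8 drops to a single bond. Each product has a new five-membered ring fused onto the old one, with a carbon-nitrogen double bond in it.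

Before the questions, one convention for these notes: by bond order is meant the Wiberg bond order in the IAO basis, at B3LYP-D3(BJ)/def2-SVP.

Things to track from here. At each transition state, how long are the two new bonds, and how far has each come? What barrier does each path have? And do the two barriers separate the paths at all?

Take path 1 and go to its saddle point. The optimised structure has C1-C8 at 2.47 Å and C9-C4 at 2.45 Å at the transition state of path 1. And in bond order? C1-C8 stands at 18% of its change in bond order, and C9-C4 stands at 24% of its change in bond order.

Now the same two questions for the crossed pairing. Path 2 has C1-C4 at 2.33 Å and C9-C8 at 2.61 Å at the transition state of path 2. And in bond order? C1-C4 stands at 27% of its change in bond order, and C9-C8 stands at 18% of its change in bond order.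

On to the energies, with both paths starting from the same two molecules. Here the level is ωB97M-V/def2-TZVP//B3LYP-D3(BJ)/def2-SVP in the gas phase, energies are told in electronic energy and a barrier is measured from the separated molecules, save where something else is named. How high does each path go? The barrier in electronic energy above the separated molecules at ωB97M-V/def2-TZVP//B3LYP-D3(BJ)/def2-SVP in the gas phase on path 2, 0.7 kcal/mol, and that on path 1, 0.5 kcal/mol, are about the same. Put as a gap, the barrier in electronic energy above the separated molecules at ωB97M-V/def2-TZVP//B3LYP-D3(BJ)/def2-SVP in the gas phase of path 1 and that of path 2 lie 0.2 kcal/mol apart, which counts as about the same. On the question of the fork, path 1 and path 2 lie too close to name a winner.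

Now the two saddle points side by side, one question at a time. How do the two new bonds compare inside each structure? Inside the structure on the first pairing, C1-C8 at the transition state of path 1, 2.47 Å, and C9-C4, 2.45 Å, are about the same. The crossed pairing gets its own line: C9-C8 at the transition state of path 2, 2.61 Å, is longer than C1-C4, 2.33 Å.

Where do the two transition states stand along their paths? The transition state is early in both paths.

How do the two products compare in energy with the starting molecules? The reaction energy in electronic energy between the separate, relaxed molecules of the two sides at ωB97M-V/def2-TZVP//B3LYP-D3(BJ)/def2-SVP in the gas phase on path 2, -76.2 kcal/mol, and that on path 1, -75.3 kcal/mol, are about the same.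

For a last line on the barriers, the barrier in electronic energy above the separated molecules at B3LYP-D3(BJ)/def2-SVP in the gas phase on path 1, -4.3 kcal/mol, is lower than that on path 2, -2.7 kcal/mol.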